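Which bonds have to be made and broken in `Cl[C:5]#[N+:1][O-:3].COc1ccc(C[C:9]#[CH:6])cc1>>COc1ccc(C[c:9]2[o:3][n:1][c:5](Cl)[cH:6]2)cc1`? The step drawn here, read from left to right, is a 1,3-dipolar cycloaddition of a nitrile oxide to an alkyne.

Two new bonds have to be made: C5-C6 and O3-C9. No bond is lost outright, and every atom on the left reappears on the right. What gets given up is triple-bond character: C5-N1 and C6-C9 are both drawn as triple bonds on the left, and neither is triple on the right. O3 stays attached to N1 on both sides as drawn.

The first molecule, `[O-:3][N+:1]#[C:5]Cl`, is small: a chlorine on C5, C5 joined to N1 by the triple bond, and N1 joined to O3. N1 carries the formal positive charge and O3 the formal negative one. C5 and O3 are the two ends that take up new bonds, and the chlorine is the one substituent here.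

The second molecule, `[CH:6]#[C:9]Cc1ccc(OC)cc1`, is a terminal alkyne. C6 is the end carbon and bears a hydrogen. C9 bears a methylene group, which links the alkyne to a benzene ring with a methoxy group in the para position. That ring and its methoxy group are drawn unchanged on both sides.

As drawn, the chlorine-bearing C5 bonds to the hydrogen-bearing C6, and O3 bonds to the methylene-bearing C9. The product holds a new five-membered isoxazole ring and carries no formal charges, with the chlorine on C5, the hydrogen on C6 and the methylene group on C9.

Electronic energies in the gas phase, barriers from the separated molecules; both levels on geometries from B3LYP-D3(BJ)/def2-SVP. At M06-2X/def2-TZVP this step's barrier is 12.8 kcal/mol, at ωB97M-V/def2-TZVP 9.8 kcal/mol: a move by -3.0 kcal/mol. Of its class 118 steps are computed alike: for them that move has a median of -3.0 kcal/mol, and eight of ten lie between -3.8 kcal/mol and -1.5 kcal/mol: this step lies inside that span. Add the class's median to a barrier at M06-2X/def2-TZVP: in eight of ten or more of these steps the sum lay within 1.5 kcal/mol of the barrier at ωB97M-V/def2-TZVP; on a next step of the class allow for as much. For this step the sum is 9.8 kcal/mol and the barrier at ωB97M-V/def2-TZVP 9.8 kcal/mol: 0.0 kcal/mol apart, within the allowance; taken as it is, the barrier at M06-2X/def2-TZVP misses that at ωB97M-V/def2-TZVP by 3.0 kcal/mol; this step is itself among the 118 steps counted.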